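`C[C:4]#[N+:6][N-:3][C:8](F)=[C:9](C)[CH3:1]`

Take stock of what sits at the reacting atoms. C4 carries a methyl group and a triple bond to N6, which bears the positive charge, while N3, bonded to N6, bears the negative charge. On the other side of N3, C8 carries fluorine and a double bond to C9, and C9 carries two methyl groups, one of them the C1 methyl group that holds H1. You have the whole reaction in front of you: `C[C:4]#[N+:6][N-:3][C:8](F)=[C:9](C)[CH3:1]>>C/[CH:4]=[N:6]/[N:3]=[C:8](/F)[C:9](C)=[CH2:1]`

The step drawn here, read from left to right, is a [1,6] shift of hydrogen from a methyl group, cis to the dipole on the far carbon of the vinyl group, to the nitrile carbon of an N-vinyl nitrile imine, giving an azine. This shift is one of two rival steps of this nitrile imine, and this calculation does not show it to beat the other, ring closure to a 4H-pyrazole; with fluorine on its inner carbon the product has an azine's skeleton, but strictly it is a hydrazonoyl fluoride.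

Which bonds change? H1-C1 breaks and H1-C4 forms. N6-C4 drops to a double bond, C8-N3 rises to a double bond, C9-C8 drops to a single bond, and C1-C9 rises to a double bond. And what does each reacting atom bear now? C4 holds the former H1 beside its methyl group, C1 is a methylene end on C9, and the formal charges on N6 and N3 are gone.

Electronic energies in the gas phase, barriers from the reactant at its lowest located minimum; both levels on geometries from B3LYP-D3(BJ)/def2-SVP. Between B3LYP/def2-SVP and B3LYP-D3(BJ)/def2-SVP this step's barrier moves by -2.3 kcal/mol: from 27.0 kcal/mol to 24.7 kcal/mol. The moves of 99 steps computed alike in its class have the median -2.5 kcal/mol; the middle eight tenths reach from -3.3 kcal/mol to -0.9 kcal/mol: this step lies inside that span. On a next step computed alike the B3LYP/def2-SVP barrier and the class's median together estimate the barrier that B3LYP-D3(BJ)/def2-SVP would give, allowance 1.6 kcal/mol: of the steps counted, eight of ten or more bear that out. For this step the sum of 27.0 kcal/mol and the median is 24.5 kcal/mol; the barrier at B3LYP-D3(BJ)/def2-SVP is 24.7 kcal/mol, 0.2 kcal/mol away, within the allowance; without the median the distance is 2.3 kcal/mol. This step is not among the 99 steps counted.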